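What does this molecule do, bond by bond, and how high is the barrier to it?

Begin with the groups on the reacting atoms in `C[Si](C)(C)C[C:1]#[N+:8][N-:9][CH:2]=[CH2:3]>>C[Si](C)(C)C[C:1]1=[N:8][N:9]=[CH:2][CH2:3]1`. C1 carries a methylene group, and that methylene group carries the trimethylsilyl group, which places the silicon two bonds away from C1. C2 bears one hydrogen, and C3, the end of the vinyl group, bears two. As drawn, from left to right, this step is a 1,5-electrocyclisation of an N-vinyl nitrile imine.

Now read the reactant along its chain. The reacting atoms form an open chain of five, running C1, N8, N9, C2, C3. C1 is joined to N8 by a triple bond as drawn, and N8 is joined to N9 by a single bond. N8 carries a formal positive charge and N9 a formal negative charge. Neither nitrogen bears a hydrogen or any other group. N9 is bonded to C2, and C2-C3 is the double bond of the vinyl group.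

The two ends of that chain are C1 and C3, and the one new bond joins them: C1-C3 forms. N9-C2 rises to a double bond. C2-C3 drops to a single bond. C1-N8, triple in the reactant, is drawn double in the product.

The product has a five-membered ring and carries no formal charges. In it, C1 bears the silylmethyl side chain and a double bond to N8, C2 bears its hydrogen and a double bond to N9, and C3 is a methylene group linking C1 and C2.

On geometries from B3LYP-D3(BJ)/def2-SVP throughout: electronic energies in the gas phase, with barriers from the reactant at its lowest located minimum. The barrier of this step: 16.8 kcal/mol at M06-2X/def2-TZVP; 13.1 kcal/mol at ωB97M-V/def2-TZVP; the move, -3.7 kcal/mol. That move has a median of -4.1 kcal/mol in its class (100 steps computed alike) and runs from -5.1 kcal/mol to -3.7 kcal/mol in eight of ten: this step lies at the upper edge of that span. The barrier at M06-2X/def2-TZVP with the class's median added came within 1.0 kcal/mol of the barrier at ωB97M-V/def2-TZVP in eight of ten or more of these steps: allow for as much on a next step of the class. For this step too the sum came within the allowance: 12.7 kcal/mol, 0.4 kcal/mol from its barrier at ωB97M-V/def2-TZVP; without the median added the miss is 3.7 kcal/mol; this step is itself among the 100 steps counted.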